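The three-atom partner `[N-:6]=[N+:9]=[O:5]` is a chain with the terminal nitrogen N6 at one end, the oxygen O5 at the other and N9 between them. The six-membered ring of `CC(=O)C1=CC(=O)[CH:2]=[CH:3]C1=O` carries two ring carbonyl groups and an acetyl group. C2 and C3 each bear one hydrogen, and each of them stands next to one of the ring carbonyl groups; the acetyl group stands on the other double bond of the ring. In the step O5-C2 forms and N6-C3 forms, and C2-C3 and O5-N9 each drop to a single bond. This gives `CC(=O)C1=CC(=O)[C@H:2]2[O:5][N:9]=[N:6][C@H:3]2C1=O`, in which a five-membered ring is fused to the six-membered one.

The forecaster reasoned that the three-atom partner is a reluctant dipole, that it is very stable as a free molecule, and that bending it out of linearity would cost much energy. It reasoned further that the carbonyl and acetyl groups drain electron density from the ring, so that the pairing should offer no strong frontier-orbital match. The barrier was therefore expected to lie above those of common dipoles. For the reaction energy, the forecaster argued that two new sigma bonds should pay, but that the lost conjugation of C2-C3 with its carbonyl neighbours and the weak oxygen-nitrogen single bond of the new ring would eat into the gain. Only a mild release of energy was expected.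

As for the convention, barriers are counted from the separated molecules; unless something else is named they are given in electronic energy, in the gas phase, at ωB97M-V/def2-TZVP//B3LYP-D3(BJ)/def2-SVP. For the saddle point, whose reacting atoms form a ring of five atoms, the calculation finds a 29.6 kcal/mol barrier in electronic energy above the separated molecules at ωB97M-V/def2-TZVP//B3LYP-D3(BJ)/def2-SVP in the gas phase. On the height of the climb: the blind forecast of 29.0 kcal/mol for the barrier in electronic energy above the separated molecules at ωB97M-V/def2-TZVP//B3LYP-D3(BJ)/def2-SVP in the gas phase came out 0.6 kcal/mol too low, which counts as a hit. Between the two sides there is a -1.2 kcal/mol reaction energy in electronic energy between the separate, relaxed molecules of the two sides at ωB97M-V/def2-TZVP//B3LYP-D3(BJ)/def2-SVP in the gas phase. The blind forecast of -10.0 kcal/mol for the reaction energy in electronic energy between the separate, relaxed molecules of the two sides at ωB97M-V/def2-TZVP//B3LYP-D3(BJ)/def2-SVP in the gas phase came out 8.8 kcal/mol too low.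

The same saddle point can be quoted in other kinds of energy. With vibrations included, going from electronic energy to electronic energy with zero-point energy at B3LYP-D3(BJ)/def2-SVP in the gas phase moves the barrier, counted from the separated molecules, by 0.5 kcal/mol, which counts as about the same. One kind further, going from electronic energy to enthalpy at B3LYP-D3(BJ)/def2-SVP in the gas phase moves the barrier, counted from the separated molecules, by 0.2 kcal/mol, which counts as about the same. The free energy of activation is the difference in free energy between the transition state and the chosen starting point, the quantity that enters the rate constant. In this kind of energy the result is a 41.4 kcal/mol barrier in free energy (harmonic, 1 atm) above the separated molecules at ωB97M-V/def2-TZVP//B3LYP-D3(BJ)/def2-SVP in the gas phase. With the other treatment of the low modes it becomes a 41.6 kcal/mol barrier in free energy (low modes after Grimme, 1 atm) above the separated molecules at ωB97M-V/def2-TZVP//B3LYP-D3(BJ)/def2-SVP in the gas phase. The change of standard state leads to a 39.5 kcal/mol barrier in free energy (harmonic, 1 M) above the separated molecules at ωB97M-V/def2-TZVP//B3LYP-D3(BJ)/def2-SVP in the gas phase.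

The remaining choice is the starting point of the count. The two partners form a complex, and from there the optimised structures yield a 32.6 kcal/mol barrier in electronic energy above the complex of the two partners at ωB97M-V/def2-TZVP//B3LYP-D3(BJ)/def2-SVP in the gas phase.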